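Right, the structures come first, and I take them one at a time. I start with the diazo partner, `CC[C:1](C)=[N+:4]=[N-:9]`. C1 carries a methyl group and an ethyl group. C1 is also doubly bonded to N4, and N4 is doubly bonded to N9, the end atom of the chain. N4 bears the positive formal charge and N9 the negative one. Now the alkyne, `COC(=O)C[C:7]#[CH:2]`. C2 is the alkyne end and carries one hydrogen. C7 is the other alkyne carbon. It carries a methylene group, and that methylene group carries the ester group. So the ester group stands one carbon away from C7. I count the carbon groups on the reacting carbons: C1 has two, C7 has one, C2 has none.

I write the step out: `CC[C:1](C)=[N+:4]=[N-:9].COC(=O)C[C:7]#[CH:2]>>CC[C@@:1]1(C)[N:4]=[N:9][C:7](CC(=O)OC)=[CH:2]1`. As drawn, from left to right, this step is a 1,3-dipolar cycloaddition of a diazo compound to an alkyne.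

Now I read the bonds. C1 joins C2, and N9 joins C7. That makes two new bonds, C1-C2 and N9-C7. The ring in the product holds five atoms: C1, N4, N9, C7 and C2. C1-N4 is drawn double on the left and single on the right. C2-C7 is drawn triple on the left and double on the right. N4-N9 is drawn double on both sides. C1 stays bonded to its methyl and ethyl groups. C2 keeps its hydrogen, and C7 keeps its side chain. Nothing leaves. Every atom of both partners ends up in the one product.

That is what I can read off. The rest needs energies. Unless something else is named, an energy here is an electronic energy at B3LYP-D3(BJ)/def2-SVP in the gas phase and a barrier is counted from the complex of the two partners. By bond order is meant the Wiberg bond order in the IAO basis. Along the path the bonds change in one stage.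

I take the distances C1-C2 and N9-C7 on the way up. Once 24% of the stretch of the path in which the bonds change lies behind, the electronic energy at B3LYP-D3(BJ)/def2-SVP in the gas phase has come to 16.2 kcal/mol above the complex of the two partners; C1-C2 measures 2.31 Å (bond order 0.22), N9-C7 measures 2.45 Å (0.16).

Where does the transition state lie? The transition state comes at 30% of the stretch of the path in which the bonds change. How high is it? The climb comes out as a 16.5 kcal/mol barrier in electronic energy above the complex of the two partners at B3LYP-D3(BJ)/def2-SVP in the gas phase. Beside it stands a 17.1 kcal/mol barrier in electronic energy above the complex of the two partners at ωB97M-V/def2-TZVP//B3LYP-D3(BJ)/def2-SVP in the gas phase. How far have the two forming bonds come at the transition state? The two forming bonds have made 24% of their change in bond order at the transition state, on average: by that measure (under 40% early, over 60% late) it is early; where it lies on the way, in per cent of the stretch, is another measure.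

I turn back to C1-C2 and N9-C7 now. What lengths do they have on the other side of the transition state? Once 97% of the stretch of the path in which the bonds change lies behind, the electronic energy at B3LYP-D3(BJ)/def2-SVP in the gas phase has come to 34.8 kcal/mol below the complex of the two partners; C1-C2 measures 1.56 Å (bond order 0.97), N9-C7 measures 1.59 Å (0.95).

From the point at 97% of that stretch the energy has 14.7 kcal/mol yet to fall to the minimum at the product end of the path. The whole step has a reaction energy that comes to -49.5 kcal/mol in electronic energy between the minima at the two ends of the path at B3LYP-D3(BJ)/def2-SVP in the gas phase.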